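Start with the alkene `C[C:5](C)=[CH:4]Oc1ccccc1`. One of its double-bonded carbons, C5, carries two methyl groups; the other, C4, carries a hydrogen and a phenoxy group, whose oxygen is bonded directly to C4. The other molecule, `[N-:2]=[N+:8]=[O:9]`, is a chain of three atoms: N2 at one end with the negative formal charge, N8 in the middle with the positive formal charge, and O9 at the other end.

The whole step as drawn: `[N-:2]=[N+:8]=[O:9].C[C:5](C)=[CH:4]Oc1ccccc1>>C[C:5]1(C)[N:2]=[N:8][O:9][C@H:4]1Oc1ccccc1`.

As drawn, from left to right, this step is a 1,3-dipolar cycloaddition of nitrous oxide to an alkene.

Reading across the arrow, O9 becomes bonded to the carbon with the phenoxy group, and N2 to the carbon with the two methyl groups. O9-C4 forms and N2-C5 forms, so two new bonds appear. C4-C5 drops to a single bond, and O9-N8 drops to a single bond. The product has a five-membered ring made of C5, N2, N8, O9 and C4, with the phenoxy group still on C4 and both methyl groups still on C5.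

At the saddle point the reacting atoms form a ring of five atoms. That saddle point and the minima on both sides were optimised at B3LYP-D3(BJ)/def2-SVP, and every other level here is a single point on those geometries. What does a change of level do to this one barrier? How high does the barrier stand at each level? And what does each level make of the reaction energy? Unless the sentence names something else, read every energy as electronic energy at B3LYP-D3(BJ)/def2-SVP in the gas phase and every barrier as measured from the separated molecules.

Shifts come ahead of the barriers themselves. My order: one functional name with one basis set and then another, followed by the two remaining levels. Starting from the reference structures, with B3LYP-D3(BJ)/def2-SVP as the reference, M06-2X/6-31G(d)//B3LYP-D3(BJ)/def2-SVP gives a barrier, counted from the separated molecules, that is 3.7 kcal/mol higher, in electronic energy in the gas phase. Now the next basis set: with B3LYP-D3(BJ)/def2-SVP as the reference, M06-2X/def2-TZVP//B3LYP-D3(BJ)/def2-SVP gives a barrier, counted from the separated molecules, that is 9.0 kcal/mol higher, in electronic energy in the gas phase. On to another functional: with B3LYP-D3(BJ)/def2-SVP as the reference, PBE0-D3(BJ)/def2-TZVP//B3LYP-D3(BJ)/def2-SVP gives a barrier, counted from the separated molecules, that is 3.9 kcal/mol higher, in electronic energy in the gas phase. The closing entry in my notes: with B3LYP-D3(BJ)/def2-SVP as the reference, ωB97X-D/def2-TZVP//B3LYP-D3(BJ)/def2-SVP gives a barrier, counted from the separated molecules, that is 9.2 kcal/mol higher, in electronic energy in the gas phase.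

Now the barriers, in the same order, with the reference entry at the head. For the geometry's own level, the calculation has a barrier that comes to 21.7 kcal/mol above the separated molecules, in electronic energy at B3LYP-D3(BJ)/def2-SVP in the gas phase. The next entry is a barrier that comes to 25.4 kcal/mol above the separated molecules, in electronic energy at M06-2X/6-31G(d)//B3LYP-D3(BJ)/def2-SVP in the gas phase. After it stands a barrier that comes to 30.7 kcal/mol above the separated molecules, in electronic energy at M06-2X/def2-TZVP//B3LYP-D3(BJ)/def2-SVP in the gas phase. Then comes a barrier that comes to 25.6 kcal/mol above the separated molecules, in electronic energy at PBE0-D3(BJ)/def2-TZVP//B3LYP-D3(BJ)/def2-SVP in the gas phase. The series closes with a barrier that comes to 30.9 kcal/mol above the separated molecules, in electronic energy at ωB97X-D/def2-TZVP//B3LYP-D3(BJ)/def2-SVP in the gas phase.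

The reaction energies get their own paragraph, and the order stays. The reference structures have a -12.1 kcal/mol reaction energy between the separate, relaxed molecules of the two sides, in electronic energy at B3LYP-D3(BJ)/def2-SVP in the gas phase. Computed on those same structures, the next entry is a -23.0 kcal/mol reaction energy between the separate, relaxed molecules of the two sides, in electronic energy at M06-2X/6-31G(d)//B3LYP-D3(BJ)/def2-SVP in the gas phase. After it stands a -15.2 kcal/mol reaction energy between the separate, relaxed molecules of the two sides, in electronic energy at M06-2X/def2-TZVP//B3LYP-D3(BJ)/def2-SVP in the gas phase. Then comes a -14.0 kcal/mol reaction energy between the separate, relaxed molecules of the two sides, in electronic energy at PBE0-D3(BJ)/def2-TZVP//B3LYP-D3(BJ)/def2-SVP in the gas phase. The series closes with a -12.0 kcal/mol reaction energy between the separate, relaxed molecules of the two sides, in electronic energy at ωB97X-D/def2-TZVP//B3LYP-D3(BJ)/def2-SVP in the gas phase.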